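`C/[C:8](O)=[CH:5]/[N:4]=[CH:2]/N`

A: Start with the bonds. C8-C2 forms. C8-C5 drops to a single bond, C5-N4 rises to a double bond, and C2-N4 drops to a single bond. No bond breaks.

B: Show me the open chain.

A: It is `C/[C:8](O)=[CH:5]/[N:4]=[CH:2]/N`. C8 carries a methyl group and a hydroxyl group, C2 carries an amino group, and C5 and N4 lie between them.

B: C8 and C2 are the two ends of that chain, so a ring closes. What comes out?

A: The product is `C[C:8]1(O)[CH:5]=[N:4][CH:2]1N`, with the amino group on one carbon of the new bond and the methyl and hydroxyl groups on the other.

B: And at the saddle point?

A: There the reacting atoms C8, C5, N4 and C2 form a ring of four atoms.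

B: Then the open questions. How high is the barrier? How does the number differ from one level to another, when the structures are kept as optimised? Set the convention down before any energy.

A: For what comes now, the level is B3LYP-D3(BJ)/def2-SVP in the gas phase and the energies are given in electronic energy, unless something else is named; a barrier is counted from the minimum at the reactant end of the path.

B: Give me all the barriers side by side.

A: In the calculation, the barrier in electronic energy above the minimum at the reactant end of the path in the gas phase, always with the saddle point and the minima on both sides as optimised at B3LYP-D3(BJ)/def2-SVP, comes to 48.1 kcal/mol at B3LYP-D3(BJ)/def2-SVP, 47.7 kcal/mol at M06-2X/def2-TZVP and 45.6 kcal/mol at ωB97M-V/def2-TZVP.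

B: Take the single points one after another, each against the level that supplied the structures.

A: For one of them, going from B3LYP-D3(BJ)/def2-SVP to M06-2X/def2-TZVP//B3LYP-D3(BJ)/def2-SVP, in electronic energy in the gas phase, moves the barrier, counted from the minimum at the reactant end of the path, by 0.5 kcal/mol, which counts as about the same.

B: And the other?

A: There, going from B3LYP-D3(BJ)/def2-SVP to ωB97M-V/def2-TZVP//B3LYP-D3(BJ)/def2-SVP, in electronic energy in the gas phase, lowers the barrier, counted from the minimum at the reactant end of the path, by 2.5 kcal/mol.

B: What about the two ends of the path?

A: With the structures' own level the closure has a reaction energy of 24.0 kcal/mol in electronic energy between the minima at the two ends of the path at B3LYP-D3(BJ)/def2-SVP in the gas phase.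

B: Then the single points, in the same sequence.

A: One of them yields a reaction energy of 19.8 kcal/mol in electronic energy between the minima at the two ends of the path at M06-2X/def2-TZVP//B3LYP-D3(BJ)/def2-SVP in the gas phase.

B: And the remaining one?

A: It comes with a reaction energy of 16.8 kcal/mol in electronic energy between the minima at the two ends of the path at ωB97M-V/def2-TZVP//B3LYP-D3(BJ)/def2-SVP in the gas phase.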